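Which bonds have to be made and broken in `[N-:8]=[N+:7]=[O:3].CC(C)[C:4](C)=[CH2:5]>>CC(C)[C@@:4]1(C)[O:3][N:7]=[N:8][CH2:5]1`? As drawn, from left to right, this step is a 1,3-dipolar cycloaddition of nitrous oxide to an alkene. Two bonds form: O3-C4 joins the terminal oxygen of nitrous oxide to the alkene carbon that bears the substituents, and N8-C5 joins its terminal nitrogen to the methylene end. What happens to the bonds already there? C4-C5 drops to a single bond, and O3-N7 drops to a single bond. Now look at the formal charges: in nitrous oxide, N7 carries the plus and N8 the minus, and in the product neither atom carries a charge. What sits at the carbons? C4 bears a methyl and an isopropyl group, and C5 bears two hydrogens. You can read the product as a ring of five atoms, running O3, N7, N8, C5, C4, with C4 drawn as its one stereocentre. The geometries are those optimised in the gas phase, and a solvent model enters by single-point energies on them; barriers are heights above the separated molecules; one level serves throughout, B3LYP-D3(BJ)/def2-SVP, and the energies are electronic. For this step the calculation gives a barrier of 21.5 kcal/mol in a conductor-like polarizable continuum model of acetonitrile and of 20.1 kcal/mol in the SMD (solvation model based on density) continuum model of acetonitrile, and the shift is -1.4 kcal/mol. With 284 steps of this class counted, the shifts centre on a median of -1.5 kcal/mol, with eight of ten inside -1.9 kcal/mol to -1.2 kcal/mol; this step belongs to those counted and lies within that span. Should a further step of the class come up, take 1.5 kcal/mol off the value in the conductor-like model of acetonitrile, and the result estimates that step's barrier in the SMD model of acetonitrile; that estimate has a margin of 0.4 kcal/mol, the farthest that the span runs from its median; the margin takes up the spread of the shift: how near a continuum model comes to a real solvent is another matter. Carried out on this step, the rule gives 21.5 kcal/mol less 1.5 kcal/mol, that is 20.0 kcal/mol, and the calculation in the SMD model of acetonitrile has 20.1 kcal/mol, so that 0.1 kcal/mol lies between the two, inside the margin; had nothing been taken off, 1.4 kcal/mol would lie between the two.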